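`CC[C:2]#[N+:8][CH2-:7].N#CC[CH:5]=[CH2:4]>>CC[C:2]1=[N:8][CH2:7][C@H:5](CC#N)[CH2:4]1`

`CC[C:2]#[N+:8][CH2-:7].COC(=O)[CH:5]=[CH2:4]>>CC[C:2]1=[N:8][CH2:7][C@@H:5](C(=O)OC)[CH2:4]1`

The two reactions shown share their class: either one, taken from left to right as drawn, is a 1,3-dipolar cycloaddition of a nitrile ylide to an alkene.

Swap one group on C5 and the cyanomethyl member becomes the methoxycarbonyl member. The left-hand side of each reaction holds two molecules. One is the same nitrile ylide in both: C2 carries an ethyl group and a triple bond to N8, and N8 is bonded to the methylene carbon C7, with a formal positive charge on N8 and a formal negative charge on C7. The other is the alkene, with a double bond from the methylene carbon C4 to C5. The right-hand side of each holds one molecule, an uncharged five-membered ring of C2, N8, C7, C5 and C4. Two bonds are new there: C2-C4 forms, and C7-C5 forms. C4-C5 drops to a single bond. The carbon-nitrogen triple bond of the ylide appears as a double bond in the ring. The changed group sits on C5, an atom whose bonds change, on both sides of each reaction; in the ring, C5 stands between C7 and C4. In the cyanomethyl member, a methylene carbon is bonded to C5, with the cyano group on that methylene. In the methoxycarbonyl member, the carbonyl carbon of the ester is bonded to C5.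

The reaction energies compared are electronic ones, from the single level B3LYP-D3(BJ)/def2-SVP; structures are not part of the comparison: reactants and products are the gas-phase ones in both media; for both members the reaction energy is taken between the separate, relaxed molecules of the two sides, right-hand side less left-hand side; which member has the lower, that is the more negative, reaction energy is said only for differences above 1.0 kcal/mol.

In the gas phase the cyanomethyl member shows a reaction energy of -73.7 kcal/mol, the methoxycarbonyl member one of -72.1 kcal/mol: a difference of 1.6 kcal/mol, and the cyanomethyl member lies lower.

The reaction energies in a conductor-like polarizable continuum model of acetonitrile are -73.5 kcal/mol (the cyanomethyl member) and -71.6 kcal/mol (the methoxycarbonyl member): the cyanomethyl member is lower in reaction energy by 1.9 kcal/mol.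

Subtracting the cyanomethyl member's reaction energy from the methoxycarbonyl member's gives the energy of a formal exchange: the methoxycarbonyl member's reaction forwards, the cyanomethyl member's backwards.

Between the gas phase and the conductor-like model of acetonitrile the shifts in reaction energy are +0.2 kcal/mol for the cyanomethyl member, +0.5 kcal/mol for the methoxycarbonyl member; with its sign, the difference is +1.6 kcal/mol before and +1.9 kcal/mol after the change, 0.3 kcal/mol apart.

Within the class (328 counted pairs from 315 reactions), 0.4 kcal/mol is the median size of a difference's change, 0.5 kcal/mol that of a reaction energy's shift; in eight pairs out of ten the change is 0.7 kcal/mol or less; for the 225 pairs that can be ranked in the gas phase, the ranking in the conductor-like model of acetonitrile is the same in 216, reversed in none and too close to call in 9; this pair is one of the pairs counted for the class.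

In the case of one more pair from this class, the difference in the gas phase serves as the estimate in the conductor-like model of acetonitrile, to within 0.7 kcal/mol eight times out of ten; in 216 of the 225 ranked pairs the lower member stays the same; one reaction energy alone shifts by 0.5 kcal/mol in the median, more than the 0.4 kcal/mol of a difference but short of double; the 0.7 kcal/mol reflects how the differences scatter, not how accurate the continuum model is.

The rule, applied to this pair, misses by 0.3 kcal/mol, within the 0.7 kcal/mol allowed; the ranking is the same both times: the cyanomethyl member lies lower in the gas phase and in the conductor-like model of acetonitrile.

How often such an estimate holds was counted on some computed cases of the class; for further cases it may hold less often.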